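One look at the reaction as drawn sets the first thought going: `C[S:7]Cc1cc(F)cc(F)c1.C=C[CH2:4][Br:6]>>C=C[CH2:4][S@+:7](C)Cc1cc(F)cc(F)c1.[Br-:6]`. The step drawn here, read from left to right, is a bimolecular alkylation of a sulfide by an alkyl halide to a sulfonium salt. Partner A is `C[S:7]Cc1cc(F)cc(F)c1`, which bears S7, and partner B is `C=C[CH2:4][Br:6]`, which bears C4 and Br6. In partner A, S7 is bonded to a methyl carbon and to a benzylic methylene carbon, and the six-membered ring bears two fluorine atoms, each meta to that methylene carbon. In partner B, C4 is bonded to Br6 and to the vinyl group. Across the arrow S7-C4 forms and C4-Br6 breaks, so S7 ends with three carbon neighbours and a formal positive charge, and bromine leaves as bromide.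

The forecaster thought of S7 attacking the allylic carbon C4 and of bromide leaving. The forecaster pictured two neutral molecules parting into an ion pair, and it reasoned that the surrounding medium would stabilize the emerging charges. The forecaster reasoned that the vinyl group next to C4 would conjugate with the developing orbital at the transition state and would lower the barrier. Bromide was expected to be a good leaving group. The forecaster argued that the two ring fluorine atoms would draw electron density away through the methylene group and would make the sulfur less nucleophilic. The forecaster judged sulfur to be soft and polarizable, and it expected a good match with the soft allylic carbon to hold the intrinsic barrier down. The forecaster assumed that both partial bonds would stretch by comparable amounts beyond their equilibrium values. The forecaster concluded that the transition state would be central. It guessed one value for each of the two lengths and one value for the barrier above the separated molecules.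

Geometry comes before any energy, and the saddle point itself is the place to begin. The optimised structure has a single imaginary frequency of 252i cm-1. Of the stretching of the two forming and breaking bonds in the imaginary mode, S7-C4 makes up 52%. For the forming bond, the calculation places S7-C4 at 1.85 Å at the product end of the path and S7-C4 at 2.62 Å at the transition state. The forecast of 2.40 Å for S7-C4 came out 0.22 Å too short. The breaking bond has C4-Br6 at 2.01 Å at the reactant end of the path and C4-Br6 at 2.64 Å at the transition state. The forecast of 2.45 Å for C4-Br6 came out 0.19 Å too short.

Lengths give the geometry of the two bonds, and the next measures are electronic: charges are IAO charges and bond orders are Wiberg bond orders in the IAO basis, at B3LYP-D3(BJ)/ma-def2-SVP (with p functions on hydrogen). The saddle point carries a bond order of 0.30 for S7-C4 at the transition state and a bond order of 0.36 for C4-Br6. How far has each bond come? Set against the two ends of the path, S7-C4 has covered 32% of the way to its product bond order, and C4-Br6 has covered 62% of the way to its product bond order. On average the two forming and breaking bonds stand at 47% of their change in bond order. On the position of the saddle point along the path, the blind forecast that the transition state would be central holds: this is a central transition state. At the transition state, S7-C4 is less advanced than C4-Br6, and along the path C4-Br6 changes before S7-C4. The two bonds show a synchronicity of 0.68 at the transition state. The path runs in one stage.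

Where does the charge sit meanwhile? The sulfur atom has a charge of 0.05 e on S7 at the reactant end of the path and a charge of 0.26 e on S7 at the transition state. The carbon under attack shows a charge of -0.24 e on C4 at the reactant end of the path and a charge of -0.13 e on C4 at the transition state. The departing atom bears a charge of -0.15 e on Br6 at the reactant end of the path and a charge of -0.68 e on Br6 at the transition state. Counted over whole molecules, partner A has given up 0.28 e of charge at the transition state, and partner B has taken up 0.28 e of charge at the transition state.

The energies remain, and what follows is electronic energy at ωB97M-V/def2-TZVP on geometries from B3LYP-D3(BJ)/ma-def2-SVP (with p functions on hydrogen) in a conductor-like polarizable continuum model of acetonitrile wherever nothing else is named, with each barrier counted from the separated molecules; the geometries were optimised in that medium too. The frontier orbitals of the two separated molecules open this part. Partner A has the HOMO of partner A at -6.4 eV at B3LYP-D3(BJ)/ma-def2-SVP (with p functions on hydrogen) and the LUMO of partner A at -1.1 eV at B3LYP-D3(BJ)/ma-def2-SVP (with p functions on hydrogen). Partner B has the HOMO of partner B at -7.5 eV at B3LYP-D3(BJ)/ma-def2-SVP (with p functions on hydrogen) and the LUMO of partner B at -1.3 eV at B3LYP-D3(BJ)/ma-def2-SVP (with p functions on hydrogen). The gap from the HOMO of partner B to the LUMO of partner A at B3LYP-D3(BJ)/ma-def2-SVP (with p functions on hydrogen), 6.4 eV, is larger than the gap from the HOMO of partner A to the LUMO of partner B at B3LYP-D3(BJ)/ma-def2-SVP (with p functions on hydrogen), 5.0 eV.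

The two sides of the drawn equation are separated by a reaction energy in electronic energy between the separate, relaxed molecules of the two sides at ωB97M-V/def2-TZVP//B3LYP-D3(BJ)/ma-def2-SVP (with p functions on hydrogen) in a conductor-like polarizable continuum model of acetonitrile that comes to -4.9 kcal/mol. How high is the climb between them, and what does each molecule pay on the way up? The climb can be split into the price of distorting each partner and the interaction of the two distorted partners. The electronic distortion energy of partner A at B3LYP-D3(BJ)/ma-def2-SVP (with p functions on hydrogen) in a conductor-like polarizable continuum model of acetonitrile, 0.2 kcal/mol, is smaller than that of partner B, 16.3 kcal/mol. The 0.2 kcal/mol of electronic energy to distort partner A, the 16.3 kcal/mol of electronic energy to distort partner B and the electronic interaction energy of -10.4 kcal/mol between them add up to the barrier of 6.1 kcal/mol in electronic energy above the separated molecules at B3LYP-D3(BJ)/ma-def2-SVP (with p functions on hydrogen) in a conductor-like polarizable continuum model of acetonitrile. The final figure, on the same geometries, is a 15.2 kcal/mol barrier in electronic energy above the separated molecules at ωB97M-V/def2-TZVP//B3LYP-D3(BJ)/ma-def2-SVP (with p functions on hydrogen) in a conductor-like polarizable continuum model of acetonitrile. The blind forecast of 17.0 kcal/mol for the barrier in electronic energy above the separated molecules at ωB97M-V/def2-TZVP//B3LYP-D3(BJ)/ma-def2-SVP (with p functions on hydrogen) in a conductor-like polarizable continuum model of acetonitrile came out 1.8 kcal/mol too high, which counts as a hit.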